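Question: for the step `O=[C:3]=[C:2](Cl)Cl.FC(F)(F)[C:9]#[C:6]C1CCC1>>O=[C:3]1[C:2](Cl)(Cl)[C:9](C(F)(F)F)=[C:6]1C1CCC1`, which bonds change, how far has each come at the transition state, how high is the barrier, and where does the step end?

Partner A is `O=[C:3]=[C:2](Cl)Cl`, which bears C2 and C3, and partner B is `FC(F)(F)[C:9]#[C:6]C1CCC1`, which bears C6 and C9, and the answer opens with the frontier orbitals of these two molecules. Partner A has the HOMO of partner A at -6.5 eV at B3LYP-D3(BJ)/def2-SVP and the LUMO of partner A at -2.6 eV at B3LYP-D3(BJ)/def2-SVP. Partner B has the HOMO of partner B at -7.9 eV at B3LYP-D3(BJ)/def2-SVP and the LUMO of partner B at -0.1 eV at B3LYP-D3(BJ)/def2-SVP. Which filled orbital faces which empty one across the gap that counts for the pairing of the two partners? The gap from the HOMO of partner B to the LUMO of partner A at B3LYP-D3(BJ)/def2-SVP, 5.4 eV, is smaller than the gap from the HOMO of partner A to the LUMO of partner B at B3LYP-D3(BJ)/def2-SVP, 6.4 eV.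

The step drawn here, read from left to right, is a [2+2] cycloaddition of a ketene with an alkyne to a cyclobutenone.

Now the drawing. C3 is the carbonyl carbon of partner A and is double-bonded to C2, which bears two chlorine atoms. In partner B, C6 and C9 share the triple bond; C9 bears the trifluoromethyl group and C6 a cyclobutyl ring. Two new bonds form: C2-C9 and C3-C6. C2-C3 drops to a single bond, and C6-C9 drops to a double bond. The product holds a new ring of four atoms. Do the two new bonds grow evenly, or does one of them run ahead of the other, and where on the path does the saddle point lie?

The saddle point has lengths of 2.76 Å for C2-C9 and 1.72 Å for C3-C6 at the transition state. The finished ring has a C2-C9 distance of 1.51 Å at the product end of the path and a C3-C6 distance of 1.51 Å. For the progress of each bond, by bond order is meant the Wiberg bond order in the IAO basis, by charge the IAO charge, at B3LYP-D3(BJ)/def2-SVP. Which of the two new bonds has come further? C3-C6 is further along than C2-C9 at the transition state: the bond order of C3-C6 at the transition state, 0.55, is larger than that of C2-C9, 0.15. In terms of the whole way, C2-C9 has covered 15% of the way to its product bond order at the transition state, and C3-C6 has covered 56% of the way to its product bond order. On average the two forming bonds stand at 35% of their change in bond order, and the transition state is early. The two old bonds stand at C2-C3 with a bond order of 1.37 at the transition state and C6-C9 with a bond order of 2.19.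

What happens to the charges on the two atoms of the bond that has come further? The path starts with C3 with a charge of 0.42 e at the reactant end of the path and C6 with a charge of 0.03 e. The saddle point has C3 with a charge of 0.31 e at the transition state and C6 with a charge of 0.05 e.

Next come the energies, and here the level is ωB97M-V/def2-TZVP//B3LYP-D3(BJ)/def2-SVP in the gas phase, energies are told in electronic energy and a barrier is measured from the separated molecules, save where something else is named. What does it cost to bend each partner into its shape at the saddle point, and what do the bent partners give back? The 28.5 kcal/mol of electronic energy to distort partner A, the 8.0 kcal/mol of electronic energy to distort partner B and the electronic interaction energy of -22.1 kcal/mol between them add up to the barrier of 14.4 kcal/mol in electronic energy above the separated molecules at B3LYP-D3(BJ)/def2-SVP in the gas phase.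

How high is the barrier at each level of theory? On the geometries optimised at B3LYP-D3(BJ)/def2-SVP, the saddle point's and those of the minima on both sides, the barrier in electronic energy above the separated molecules in the gas phase comes to 14.4 kcal/mol at B3LYP-D3(BJ)/def2-SVP, 19.8 kcal/mol at M06-2X/6-31G(d), 11.7 kcal/mol at PBE0-D3(BJ)/def2-SVP, 14.8 kcal/mol at PBE0-D3(BJ)/def2-TZVP and 22.5 kcal/mol at ωB97M-V/def2-TZVP. Does a polar continuum touch this barrier? Going from the gas phase to the SMD (solvation model based on density) continuum model of acetonitrile at B3LYP-D3(BJ)/def2-SVP, in electronic energy, lowers the barrier, counted from the separated molecules, by 1.6 kcal/mol.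

Where does the step end? Its close is a -56.3 kcal/mol reaction energy at ωB97M-V/def2-TZVP//B3LYP-D3(BJ)/def2-SVP in the gas phase, in electronic energy, between the separate, relaxed molecules of the two sides.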